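At the reactant end of the path the molecule is `[H]/[O+]=[C-:1]/[C:8](=[CH:9]\[NH2:3])[CH2:6]C`. C8 sits at its centre and carries three carbon neighbours: C1, which bears the protonated oxygen and a formal negative charge; C9, drawn with a double bond to C8 and holding the amino nitrogen N3; and C6, the methylene carbon of the ethyl group. The product is `C[CH2:6][CH:9]([C:8]#[C:1]O)[NH2:3]`. In it the ethyl group stands on C9, C8 has two carbon neighbours, and C1 and C8 are drawn with a triple bond between them.

Reading the two structures against each other gives the list of changes. The bond C6-C8 breaks. The bond C9-C6 forms. The ethyl group thus moves from one carbon to its neighbour, and C6, C8 and C9 make up a three-membered ring at the transition state. C1-C8 lies outside this ring, and in the drawn structures it goes from a single to a triple bond. C9-C8 drops to a single bond, and so does the double bond between C1 and the oxygen. The whole reaction is `[H]/[O+]=[C-:1]/[C:8](=[CH:9]\[NH2:3])[CH2:6]C>>C[CH2:6][CH:9]([C:8]#[C:1]O)[NH2:3]`.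

Several things remain open. How long are C9-C6 and C6-C8 as the ethyl group travels, and what bond orders go with these lengths? Where on the path does the transition state lie? Does the path have one stage or several? How high is the barrier?

Two conventions are needed to follow the path. On the electronic side, bond orders are Wiberg bond orders in the IAO basis and charges are IAO charges. On the energy side, barriers are counted from the minimum at the reactant end of the path; unless something else is named they are given in electronic energy, in the gas phase, at B3LYP-D3(BJ)/def2-SVP.

The place to look is the triangle of C6, C8 and C9, and within it the two bonds that C6 exchanges. In the calculation, at 26% of the stretch of the path in which the bonds change the electronic energy at B3LYP-D3(BJ)/def2-SVP in the gas phase is 40.9 kcal/mol above the minimum at the reactant end of the path, with C9-C6 at 2.21 Å (bond order 0.10), C6-C8 at 1.57 Å (0.88).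

The next thing to look at is the same pair of distances at the top of the profile, where C6 stands between its old and its new partner. There, at 61% of that stretch the energy is 58.2 kcal/mol, with C9-C6 at 1.99 Å (bond order 0.45), C6-C8 at 1.89 Å (0.43). As for the position of the saddle point, the transition state lies at 61% of the stretch of the path in which the bonds change, and judged by how far the bond changes have come, the transition state is central.

The two bonds to C6 can each be given a midpoint of their own. For the new bond, C9-C6 is half changed at 63% of the stretch of the path in which the bonds change. For the old bond, C6-C8 is half changed at 57% of that stretch. On the question of stages, along the path the bonds change in one stage.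

What is left is the height of the climb. The shift of the ethyl group has a 58.2 kcal/mol barrier in electronic energy above the minimum at the reactant end of the path at B3LYP-D3(BJ)/def2-SVP in the gas phase. A single-point energy on the same geometries yields a 58.0 kcal/mol barrier in electronic energy above the minimum at the reactant end of the path at ωB97M-V/def2-TZVP//B3LYP-D3(BJ)/def2-SVP in the gas phase.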